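Let us begin with what the forecaster could see: the structures, the bonds that change, the level and the medium. It could see no number of the calculation, so we put ourselves in the same place and draw the molecule on the board.

Here is the bridged ketone, `Cl[C:3]1=[CH:1][C@H:7]2CC[C@@H:5]1[C:9]2=[O:2]`. C3 carries the chlorine and is double-bonded to C1. C1 is bonded to C7 and C3 to C5, while a two-carbon chain joins C5 and C7 on the other side. The carbonyl carbon C9 spans C5 and C7 as a one-atom bridge, with O2 on it. Take that bridge away and a six-membered carbon ring remains.

Two bonds break in this step, C7-C9 and C5-C9. The carbonyl unit leaves as carbon monoxide, `[C-]#[O+]`, and the ring stays behind as the chlorinated diene `Cl[C:3]1=[CH:5]CC[CH:7]=[CH:1]1`. In that diene C3-C5 rises to a double bond and C7-C1 rises to a double bond, while C1-C3 drops to a single bond; in the carbon monoxide C9-O2 rises to a triple bond.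

Now the forecaster's line of thought. The forecaster expected a large driving force from the loss of the bridge, from the conjugated diene and from the stability of carbon monoxide. The forecaster inferred an early transition state from that driving force. The chlorine on C3 should make the two bridge bonds unequal. The forecaster reasoned that radical character at C7 would spread through C1-C3 onto C3, where the chlorine lone pairs should stabilise it. Spin on C5 would receive less direct help, so it expected C7-C9 to stretch further than C5-C9. For the barrier, the forecaster reasoned that the alkene bridge would assist the extrusion and that the chlorine would lower the climb slightly.

Now to the calculation, and to the geometry, where the story of any bond starts. The optimised reactant has C7-C9 at 1.55 Å at the reactant end of the path and C5-C9 at 1.55 Å. Moving up to the saddle point, we reach C7-C9 at 2.11 Å at the transition state. The forecast of 2.25 Å for C7-C9 was 0.14 Å too long, which counts as a hit. The other bridge bond stands at C5-C9 at 2.09 Å. The forecast of 2.05 Å for C5-C9 was 0.04 Å too short, which counts as a hit.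

How far have these two bonds come? For that we need a measure, and the charges are IAO charges and the bond orders are of Wiberg's kind, in the IAO basis, at B3LYP-D3(BJ)/def2-SVP. The bond order of C7-C9 at the transition state, 0.39, and that of C5-C9, 0.40, are about the same. Around the ring we read a C7-C1 bond order of 1.39 at the transition state, a C3-C5 bond order of 1.35 and a C1-C3 bond order of 1.39. The departing carbonyl unit has a C9-O2 bond order of 2.24.

What about the atoms themselves? The carbonyl carbon goes from a charge of 0.40 e on C9 at the reactant end of the path to a charge of 0.19 e on C9 at the transition state. At one bridgehead we pair a charge of -0.16 e on C7 at the reactant end of the path with a charge of -0.11 e on C7 at the transition state. At the other we pair a charge of -0.17 e on C5 at the reactant end of the path with a charge of -0.13 e on C5 at the transition state.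

Back to the two breaking bonds, now as progress. Here C7-C9 has made 57% of its change in bond order, and C5-C9 has made 56% of its change in bond order. C7-C9 and C5-C9 are about equally far along at the transition state, with a synchronicity of 0.99 at the transition state. Along the path C7-C9 and C5-C9 change together. The path has a single stage. The two breaking bonds have made 56% of their change in bond order on average at the transition state. The blind forecast that the transition state would be early does not hold: the transition state is central.

That leaves the energy, and from here on what follows is electronic energy at ωB97M-V/def2-TZVP on geometries from B3LYP-D3(BJ)/def2-SVP in the gas phase wherever nothing else is named, with each barrier counted from the minimum at the reactant end of the path. The step as a whole comes out with a 4.3 kcal/mol reaction energy in electronic energy between the minima at the two ends of the path at ωB97M-V/def2-TZVP//B3LYP-D3(BJ)/def2-SVP in the gas phase. The forecast of a large driving force does not hold in electronic energy between these minima at this level. The climb to the saddle point comes out as a 36.8 kcal/mol barrier in electronic energy above the minimum at the reactant end of the path at ωB97M-V/def2-TZVP//B3LYP-D3(BJ)/def2-SVP in the gas phase. The blind forecast of 18.0 kcal/mol for the barrier in electronic energy above the minimum at the reactant end of the path at ωB97M-V/def2-TZVP//B3LYP-D3(BJ)/def2-SVP in the gas phase was 18.8 kcal/mol too low.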